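`COC(=O)[N-:4][N+:9](C)=[CH2:6].CC(=O)[C:8](C)=[CH2:2]`

Student: What has to happen, bond by bond, for these two molecules to become one ring?

Tutor: Two bonds have to be made, C6-C2 and N4-C8, in this reaction: `COC(=O)[N-:4][N+:9](C)=[CH2:6].CC(=O)[C:8](C)=[CH2:2]>>COC(=O)[N:4]1[N:9](C)[CH2:6][CH2:2][C@:8]1(C)C(C)=O`. Two others are drawn double on the left and single on the right: C6-N9 drops to a single bond and C2-C8 drops to a single bond. As drawn, from left to right, this step is a 1,3-dipolar cycloaddition of an azomethine imine to an alkene.

Let us read the partners atom by atom. In `COC(=O)[N-:4][N+:9](C)=[CH2:6]`, N4 carries the formal negative charge and the ester group, while N9 carries the formal positive charge and a methyl group. N9 is double-bonded to C6, a methylene end. In `CC(=O)[C:8](C)=[CH2:2]`, C2 is the other methylene end, and C8 is the carbon of the double bond that carries a methyl group and an acetyl group.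

Now follow the labels across the arrow. C6 stays joined to N9 and gains C2 as a neighbour. C8 keeps its methyl and acetyl groups and gains N4 as a neighbour. N4 and N9 stay bonded to each other throughout. The product, `COC(=O)[N:4]1[N:9](C)[CH2:6][CH2:2][C@:8]1(C)C(C)=O`, holds a five-membered ring with its two nitrogens next to each other, and it has no formal charges. The transition state has the exo shape, and the carbonyl group on C8 is s-cis.

Now to the path. For what comes next, unless the sentence names something else, read every energy as electronic energy at B3LYP-D3(BJ)/def2-SVP in the gas phase and every barrier as measured from the complex of the two partners. Likewise, by bond order is meant the Wiberg bond order in the IAO basis, by charge the IAO charge.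

Take the two pairs, C6 with C2 and N4 with C8. 26% into the stretch of the path in which the bonds change, the electronic energy at B3LYP-D3(BJ)/def2-SVP in the gas phase stands at 5.1 kcal/mol above the complex of the two partners; C6-C2 is 2.29 Å long (bond order 0.27), N4-C8 is 2.46 Å long (0.15).

Where does the transition state lie? The transition state is reached at 32% of the stretch of the path in which the bonds change. The calculation gives a barrier that comes to 5.3 kcal/mol above the complex of the two partners, in electronic energy at B3LYP-D3(BJ)/def2-SVP in the gas phase. Beside it stands a barrier that comes to 9.1 kcal/mol above the complex of the two partners, in electronic energy at ωB97M-V/def2-TZVP//B3LYP-D3(BJ)/def2-SVP in the gas phase.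

Which of the two new bonds has come further at that saddle point? At the transition state, C6-C2 is further along than N4-C8.

And do C6-C2 and N4-C8 change together or one after the other? Along the path C6-C2 changes before N4-C8.

At what points of the path is each of them half changed? C6-C2 is half changed at 39% of the stretch of the path in which the bonds change, and N4-C8 is half changed at 64% of that stretch. Along the path the bonds change in one stage.

Now look once again at C6-C2 and N4-C8. 98% into the stretch of the path in which the bonds change, the electronic energy at B3LYP-D3(BJ)/def2-SVP in the gas phase stands at 29.0 kcal/mol below the complex of the two partners; C6-C2 is 1.54 Å long (bond order 0.98), N4-C8 is 1.65 Å long (0.84).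

The path goes on beyond the point at 98% of that stretch: the energy there is still 11.1 kcal/mol above the minimum at the product end of the path. The calculation gives a -40.1 kcal/mol reaction energy between the minima at the two ends of the path, in electronic energy at B3LYP-D3(BJ)/def2-SVP in the gas phase.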